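This case can be read outward from the drawn structures. One partner, `FC(F)c1nccnn1`, is a six-membered ring holding three nitrogen atoms and carrying a difluoromethyl group. In its labelled form, `FC(F)[c:2]1nc[cH:6][n:5][n:3]1`, that group sits on C2, whose ring neighbours are N3 and a further nitrogen atom. N3 is bonded to N5 and N5 to C6. C6 carries a hydrogen and has a ring carbon, also bearing a hydrogen, as its other neighbour. C2 and C6 thus lie across the ring from each other, with N3 and N5 between them on one side. The other partner, `Brc1ccc(C[C:8]#[CH:9])cc1`, is a terminal alkyne: C9 bears a hydrogen, and C8 bears a methylene group joined to a para-bromophenyl ring.

The step as drawn is `FC(F)[c:2]1nc[cH:6][n:5][n:3]1.Brc1ccc(C[C:8]#[CH:9])cc1>>FC(F)[c:2]1nc[cH:6][c:8](Cc2ccc(Br)cc2)[cH:9]1.[N:5]#[N:3]`. Two bonds form, C2-C9 and C6-C8, and two break, C2-N3 and N5-C6. N3 and N5 leave the ring as dinitrogen, while C2 keeps its difluoromethyl group and C8 its methylene group in the new ring. As drawn, from left to right, this step is a Diels-Alder reaction of a triazine or pyridazine with an alkyne in which dinitrogen leaves in the same kinetic step. From the saddle point the path followed at this level leads down to the aromatic ring and dinitrogen; at the bicyclic adduct's geometry, far below the saddle point, it crosses a nearly flat shelf, falling only a little, without stopping at a minimum: on this path cycloaddition and loss of dinitrogen are one step.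

Two matters remain open along the path: where the transition state stands, and in what sequence the bonds change. In this account, unless something else is named, an energy here is an electronic energy at B3LYP-D3(BJ)/def2-SVP in the gas phase and a barrier is counted from the complex of the two partners. Throughout, the bond orders are of Wiberg's kind, in the IAO basis.

The path can be followed at the atom pairs C2 and C9, and C6 and C8, with the ring bonds beside them: at 1% of the stretch of the path in which the bonds change, the electronic energy at B3LYP-D3(BJ)/def2-SVP in the gas phase is 17.2 kcal/mol above the complex of the two partners, with C2-C9 at 2.45 Å (bond order 0.09), C6-C8 at 2.58 Å (0.07), C2-N3 at 1.34 Å (1.38), N5-C6 at 1.34 Å (1.44). Where does the transition state lie on this path? The transition state comes at 13% of the stretch of the path in which the bonds change. That saddle point has a barrier of 25.7 kcal/mol above the complex of the two partners, in electronic energy at B3LYP-D3(BJ)/def2-SVP in the gas phase. Beside it stands a barrier of 26.6 kcal/mol above the complex of the two partners, in electronic energy at ωB97M-V/def2-TZVP//B3LYP-D3(BJ)/def2-SVP in the gas phase. How far have the four forming and breaking bonds come there? Early or late is judged here by the bond orders: on average the four forming and breaking bonds have come 20% of their way at the transition state (early under 40%, late over 60%), which makes it early; the place on the way, in per cent of the stretch, is a second measure. Which of the two new bonds has come further at the transition state? C2-C9 and C6-C8 are about equally far along at the transition state.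

Do the bonds change together or one after the other? Along the path C2-C9 and C6-C8 change together. For these new bonds, C2-C9 is half changed at 23% of the stretch of the path in which the bonds change, and C6-C8 is half changed at 25% of that stretch. And how do the bonds that break stand against the bonds that form? Along the path C2-C9 changes before C2-N3, and along the path C6-C8 changes before N5-C6. For the ring bonds, C2-N3 is half changed at 72% of the stretch of the path in which the bonds change, and N5-C6 is half changed at 73% of that stretch. The path runs in two stages through a single transition state, with no minimum between them.

Attention then turns to C2-N3 and N5-C6: at 98% of the stretch of the path in which the bonds change, the electronic energy at B3LYP-D3(BJ)/def2-SVP in the gas phase is 63.6 kcal/mol below the complex of the two partners, with C2-C9 at 1.41 Å (bond order 1.31), C6-C8 at 1.41 Å (1.32), C2-N3 at 2.29 Å (0.09), N5-C6 at 2.36 Å (0.08). At 98% of that stretch the path is not yet at its end: the energy there lies 31.1 kcal/mol above the minimum at the product end of the path. The step as a whole has a -94.7 kcal/mol reaction energy between the minima at the two ends of the path, in electronic energy at B3LYP-D3(BJ)/def2-SVP in the gas phase.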